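I start with what is drawn. `C[C:6]#[N+:8][CH2-:1]` has a methyl group on C6, and C6 is triply bonded to N8. N8 carries the plus charge. Next to it sits C1, a methylene end with the minus charge. I call C6 the substituted end of this molecule and C1 the unsubstituted end.

The partner is `C[C:2](CC#N)=[CH2:5]`. C2 carries a methyl group and a cyanomethyl group. C5 is a methylene end with two hydrogens. C2 and C5 share the double bond. This molecule has a substituted end and an unsubstituted end as well.

Two ends must meet two ends, and I see two ways to pair them. I write down one: `C[C:6]#[N+:8][CH2-:1].C[C:2](CC#N)=[CH2:5]>>C[C:6]1=[N:8][CH2:1][CH2:5][C@@:2]1(C)CC#N`. Here C6-C2 forms and C1-C5 forms. This is the substituted carbon at substituted carbon path. Now the other: `C[C:6]#[N+:8][CH2-:1].C[C:2](CC#N)=[CH2:5]>>C[C:6]1=[N:8][CH2:1][C@@:2](C)(CC#N)[CH2:5]1`. Here C6-C5 forms and C1-C2 forms. This is the substituted carbon at unsubstituted carbon path.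

Each product as drawn holds a five-membered ring. On both paths the C6-N8 triple bond drops to a double bond, and the old double bond drops to a single bond, C2-C5 in one ring and C5-C2 in the other. In both products C2 ends up bonded to four carbons. The difference lies in its ring neighbours. On the substituted carbon at substituted carbon path, C2 sits beside C6, which keeps its methyl group. On the substituted carbon at unsubstituted carbon path, C2 sits between two methylene carbons, C1 and C5.

That gives me my questions. How far has each new bond come at each transition state? Does one bond of a pair stand further on than its partner? How high is each barrier? Does either path have the edge?

I take the bonds now, and I fix my measure: by bond order is meant the Wiberg bond order in the IAO basis, at B3LYP-D3(BJ)/def2-SVP. I begin with the pair C6-C2 and C1-C5. C6-C2 stands at 23% of its change in bond order at the transition state of the substituted carbon at substituted carbon path, and C1-C5 stands at 25% of its change in bond order. I turn to the pair C6-C5 and C1-C2. C6-C5 stands at 25% of its change in bond order at the transition state of the substituted carbon at unsubstituted carbon path, and C1-C2 stands at 22% of its change in bond order.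

Next I need the heights, and for those I fix the energy scale: what follows is electronic energy at ωB97M-V/def2-TZVP on geometries from B3LYP-D3(BJ)/def2-SVP in the gas phase, with each barrier counted from the separated molecules, wherever nothing else is named. I put the two barriers side by side. The barrier in electronic energy above the separated molecules at ωB97M-V/def2-TZVP//B3LYP-D3(BJ)/def2-SVP in the gas phase on the substituted carbon at substituted carbon path, 5.5 kcal/mol, and that on the substituted carbon at unsubstituted carbon path, 6.4 kcal/mol, are about the same. How wide is the gap between them? The barrier in electronic energy above the separated molecules at ωB97M-V/def2-TZVP//B3LYP-D3(BJ)/def2-SVP in the gas phase of the substituted carbon at unsubstituted carbon path and that of the substituted carbon at substituted carbon path lie 0.9 kcal/mol apart, which counts as about the same. Can I name one path over the other? The substituted carbon at substituted carbon path and the substituted carbon at unsubstituted carbon path lie too close to name a winner.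

I go back to the transition states. Where do they stand along their paths? The transition state is early in both paths. How do the two paths compare in their bond making? The two paths are about the same in the mean share of their change in bond order that the two forming bonds have made and the synchronicity, all at the transition state. I check each pair on its own. C1-C5 and C6-C2 are about equally far along at the transition state of the substituted carbon at substituted carbon path. C6-C5 and C1-C2 are about equally far along at the transition state of the substituted carbon at unsubstituted carbon path.

That leaves the two ring products, with their different neighbours around C2. The reaction energy in electronic energy between the separate, relaxed molecules of the two sides at ωB97M-V/def2-TZVP//B3LYP-D3(BJ)/def2-SVP in the gas phase on the substituted carbon at unsubstituted carbon path, -78.8 kcal/mol, is lower than that on the substituted carbon at substituted carbon path, -77.3 kcal/mol.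

Last, I take the two barriers again, this time from the calculation that made the geometries. The barrier in electronic energy above the separated molecules at B3LYP-D3(BJ)/def2-SVP in the gas phase on the substituted carbon at substituted carbon path, 2.5 kcal/mol, and that on the substituted carbon at unsubstituted carbon path, 3.2 kcal/mol, are about the same.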